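`C[C@@:8]12CC[C@@H:1]([CH:2]=[N:5]1)[N:3]=[N:4]2>>C[C:8]1=[N:5][CH:2]=[CH:1]CC1.[N:3]#[N:4]`

`CS[C@H]1C[C@H:1]2[CH:2]=[N:5][C@:8]1(C)[N:4]=[N:3]2>>CS[C@H]1C[CH:1]=[CH:2][N:5]=[C:8]1C.[N:3]#[N:4]`

Each of the two reactions drawn here, read from left to right, is a retro-Diels-Alder loss of dinitrogen from the bridged adduct of an azine and an alkene or allene.

The single change between the two structures lies on the ring carbon bonded to C8: the hydrogen member carries a hydrogen atom there, and the methylthio member carries a methylthio group in its place. Each reactant is a bridged bicyclic molecule of eight ring atoms. Its bridgeheads are C8, which also bears a methyl group, and C1, which bears a hydrogen atom. Three bridges of two atoms each link them: N4 and N3, joined by a double bond; N5 and C2, joined by a double bond; and two saturated carbons. The changed group stands on the saturated carbon next to C8, an atom that loses a bond, and that carbon itself has no bond that breaks. In both members two bonds break, C8-N4 and N3-C1, and no bond forms between atoms that were apart. The pair N4-N3 departs as dinitrogen, drawn with a triple bond. In the ring, C8-N5 rises to a double bond, C2-N5 drops to a single bond, and C1-C2 rises to a double bond. The other product is a six-membered ring of C8, N5, C2, C1 and the two saturated carbons, still bearing the methyl group on C8 and, in the methylthio member, the methylthio group on the neighbouring carbon.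

The barriers are given at B3LYP-D3(BJ)/def2-SVP, in the gas phase, all of them; which barrier is the lower is said only for gaps over 1.0 kcal/mol; the geometries come from B3LYP-D3(BJ)/def2-SVP for both kinds of energy, the harmonic frequencies from the same level; a barrier means, for both members, the height above the reactant at its lowest located minimum; for the free energies every molecule counts as an ideal gas at 1 atm and 298.15 K.

The hydrogen member's barrier stands at 7.1 kcal/mol and the methylthio member's at 6.0 kcal/mol in electronic energy; between the two lies a gap of 1.1 kcal/mol, the methylthio member being the lower.

For the hydrogen member the barrier in free energy is 5.0 kcal/mol, for the methylthio member it is 4.0 kcal/mol, a gap of 1.0 kcal/mol: too close to call.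

Going from electronic energy to free energy, the barrier of the hydrogen member moves by -2.1 kcal/mol, that of the methylthio member by -2.0 kcal/mol; the methylthio member's barrier less the hydrogen member's makes a gap of -1.1 kcal/mol before the change and of -1.0 kcal/mol after, a move of 0.1 kcal/mol.

With 416 pairs of 385 reactions of this class counted, barriers move by 2.2 kcal/mol in the median, gaps by 0.1 kcal/mol, each taken without its sign; in eight of ten pairs the gap moves by 0.3 kcal/mol at most; the order that is called in electronic energy, in 71 pairs, stands in free energy in 44, is turned round in none and is too close to call in 27; this pair is one of those counted.

As for a further pair of this class, the gap in electronic energy carries over to free energy as it is, within 0.3 kcal/mol in eight cases of ten; the barriers themselves move at least twice as far: 2.2 kcal/mol in the median against 0.1 kcal/mol; what is counted is what the change of the kind of energy does to a pair's gap, not the error of the harmonic treatment.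

This pair's gap moves by 0.1 kcal/mol, within the allowance of 0.3 kcal/mol; the methylthio member has the lower barrier in electronic energy; in free energy the two are too close to call.

How often such an estimate holds was counted on some computed cases of the class; for further cases it may hold less often.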